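`CC(=O)Oc1cccc(-[n:2]2[n:8][c:5](C)[o:7][c:1]2=O)c1>>CC(=O)Oc1cccc([N-:2][N+:8]#[C:5]C)c1.O=[C:1]=[O:7]`

`Cc1cccc(-[n:2]2[n:8][c:5](C)[o:7][c:1]2=O)c1>>Cc1cccc([N-:2][N+:8]#[C:5]C)c1.O=[C:1]=[O:7]`

Read from left to right, both reactions drawn here are of one class: each is a loss of carbon dioxide from a 1,3,4-oxadiazol-2(3H)-one to a nitrile imine.

The acetoxy member and the methyl member share every atom that reacts. Each starts from a five-membered ring attached to a benzene ring through one of its two nitrogens. Going round the ring from that nitrogen, N2, the atoms are N8, C5, O7 and C1. C5 carries a methyl group of its own, which is present in both members, and C1 carries a carbonyl oxygen. N8 and C5 are joined by a double bond.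

Two ring bonds break, C5-O7 and N2-C1, and the ring opens. C1 leaves with O7 and its carbonyl oxygen as carbon dioxide, and C1-O7 rises to a double bond. The other product is the nitrile imine, a chain of N2, N8 and C5 that stays on the benzene ring at N2 and keeps its methyl group on C5. As drawn, N2 has a negative formal charge, N8 has a positive one, and C5-N8 is a triple bond.

The one change lies on the benzene ring, at the position meta to the carbon that holds N2. The acetoxy member has an acetoxy group there, attached through its oxygen. The methyl member has a methyl group there, attached through its carbon. This group stands on no atom whose bonds change and on no neighbour of one, and it stays in place in the nitrile imine.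

Each structure is the one optimised at B3LYP-D3(BJ)/def2-SVP, whatever the level of its energy; electronic energy and the gas phase hold for every barrier here; the two barriers have one kind of zero: the reactant at its lowest located minimum; a gap is called only where it is larger than 1.0 kcal/mol.

At B3LYP-D3(BJ)/def2-SVP, the acetoxy member has a barrier of 53.3 kcal/mol and the methyl member one of 54.3 kcal/mol; at 1.0 kcal/mol apart the two are too close to call.

For the acetoxy member the barrier at ωB97M-V/def2-TZVP is 58.8 kcal/mol, for the methyl member it is 59.9 kcal/mol; the acetoxy member's is the lower by 1.1 kcal/mol.

Set against B3LYP-D3(BJ)/def2-SVP, ωB97M-V/def2-TZVP moves the acetoxy member's barrier by +5.5 kcal/mol and the methyl member's by +5.6 kcal/mol: the gap (the methyl member's barrier less the acetoxy member's) goes from +1.0 kcal/mol to +1.1 kcal/mol and so moves by 0.1 kcal/mol.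

Taking the counted pairs of the class together, 86 pairs of 41 reactions, the same change of level moves a barrier by 5.6 kcal/mol in the median and a pair's gap by 0.1 kcal/mol, sizes without sign; eight of ten gaps move by 0.8 kcal/mol or less; of the 29 pairs whose gap is called at B3LYP-D3(BJ)/def2-SVP, the order is kept at ωB97M-V/def2-TZVP by 28, turned round by none and too close to call for 1; this pair is one of those counted.

Should a further pair of this class come up, the gap at B3LYP-D3(BJ)/def2-SVP carries over to ωB97M-V/def2-TZVP as it is, within 0.8 kcal/mol in eight cases of ten; against a gap's 0.1 kcal/mol, a barrier's own median move is 5.6 kcal/mol: twice as much or more; what is counted is how the change of level carries through a pair, not the error of either level.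

The gap of this pair moves by 0.1 kcal/mol, which lies within the 0.8 kcal/mol of eight in ten; too close to call at B3LYP-D3(BJ)/def2-SVP, the pair's order is called at ωB97M-V/def2-TZVP: the acetoxy member has the lower barrier.

How often such an estimate holds was counted on some computed cases of the class; for further cases it may hold less often.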